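Student: When someone quotes "the barrier" of this step, which number do they mean?

Tutor: Start with the drawing: `C/[CH:9]=[CH:10]/CO.N#Cc1cccc([C:5](=[O:6])[O:1][OH:4])c1>>C[C@@H:9]1[C@@H:10](CO)[O:4]1.N#Cc1cccc([C:5]([OH:6])=[O:1])c1`. On the left, C9 carries a methyl group and C10 carries a hydroxymethyl group, and the two are joined by a double bond. In the other partner, O4 holds H4 and is bonded to O1. O1 sits on C5, which also carries O6 and the benzene ring with its cyano group.

On the right, O4 bridges C9 and C10, and H4 has moved to O6. C9-O4, C10-O4 and H4-O6 form, while O4-H4 and O4-O1 break. C9-C10 drops to a single bond, C5-O6 drops to a single bond, and O1-C5 rises to a double bond. The step drawn here, read from left to right, is an epoxidation of an alkene by a peracid (the Prilezhaev reaction).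

So two questions are open. Which kind of energy does the barrier use, and where does its count begin?

For a first number, unless the sentence names something else, read every energy as electronic energy at ωB97M-V/def2-TZVP on geometries from B3LYP-D3(BJ)/def2-SVP in the gas phase and every barrier as measured from the separated molecules. On that footing the saddle point has a barrier of 16.5 kcal/mol at ωB97M-V/def2-TZVP//B3LYP-D3(BJ)/def2-SVP in the gas phase, in electronic energy, above the separated molecules. Zero-point energy is the next kind, and the step then has a barrier of 16.5 kcal/mol at ωB97M-V/def2-TZVP//B3LYP-D3(BJ)/def2-SVP in the gas phase, in electronic energy with zero-point energy, above the separated molecules. Enthalpy comes next, with a barrier of 16.4 kcal/mol at ωB97M-V/def2-TZVP//B3LYP-D3(BJ)/def2-SVP in the gas phase, in enthalpy, above the separated molecules. Then free energy enters, with a barrier of 27.9 kcal/mol at ωB97M-V/def2-TZVP//B3LYP-D3(BJ)/def2-SVP in the gas phase, in free energy (harmonic, 1 atm), above the separated molecules. A separate treatment of the low modes gives a barrier of 29.6 kcal/mol at ωB97M-V/def2-TZVP//B3LYP-D3(BJ)/def2-SVP in the gas phase, in free energy (low modes after Grimme, 1 atm), above the separated molecules.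

A standard state fixes the pressure or concentration at which each molecule is counted, and for dissolved species the convention is a fixed molar concentration in place of a fixed gas pressure. With that convention the step has a barrier of 26.0 kcal/mol at ωB97M-V/def2-TZVP//B3LYP-D3(BJ)/def2-SVP in the gas phase, in free energy (harmonic, 1 M), above the separated molecules. The low-mode treatment then gives a barrier of 27.7 kcal/mol at ωB97M-V/def2-TZVP//B3LYP-D3(BJ)/def2-SVP in the gas phase, in free energy (low modes after Grimme, 1 M), above the separated molecules.

Where else can the count begin? The same saddle point also has a barrier of 23.0 kcal/mol at ωB97M-V/def2-TZVP//B3LYP-D3(BJ)/def2-SVP in the gas phase, in electronic energy, above the complex of the two partners.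

How far apart do the two zeros lie? Counted from the complex of the two partners the barrier in electronic energy at B3LYP-D3(BJ)/def2-SVP in the gas phase is 10.0 kcal/mol higher than counted from the separated molecules. Keep basis-set superposition in mind: with a double-zeta basis, partners that sit close use each other's basis functions, so the complex and the saddle point both come out a few kcal/mol too low relative to the separated molecules.

Now the product end of the path. The step has a -63.4 kcal/mol reaction energy at ωB97M-V/def2-TZVP//B3LYP-D3(BJ)/def2-SVP in the gas phase, in electronic energy, between the minima at the two ends of the path. The path shows a -64.3 kcal/mol reaction energy at B3LYP-D3(BJ)/def2-SVP in the gas phase, in electronic energy, between the minima at the two ends of the path.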